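In `[CH:1]#[N+:3][CH2-:9].Clc1ccc(C[C:7]#[CH:2])cc1>>Clc1ccc(C[C:7]2=[CH:2][CH2:9][N:3]=[CH:1]2)cc1`, C1 of the ylide bears one hydrogen and stands at the end of its carbon-nitrogen triple bond, N3 carries the formal positive charge, and C9 is a methylene end with the formal negative charge. On the alkyne, C2 is the terminal carbon with one hydrogen, and C7 bears a methylene group that links it to a benzene ring with chlorine para to that link. As drawn, from left to right, this step is a 1,3-dipolar cycloaddition of a nitrile ylide to an alkyne. Two bonds form: C1-C7 joins the terminal carbon of the ylide's triple bond to the substituted alkyne carbon, and C9-C2 joins the methylene end to the terminal alkyne carbon. C7-C2 drops to a double bond. The product holds a new five-membered ring of C1, N3, C9, C2 and C7, and the formal charges of the ylide are gone. In that ring, C1 is doubly bound to N3, and C9 is a methylene between N3 and C2. Barriers from the separated molecules, in electronic energy, in the gas phase, on geometries optimised at B3LYP-D3(BJ)/def2-SVP. This step's barrier is 5.7 kcal/mol at B3LYP-D3(BJ)/def2-SVP and 7.2 kcal/mol at B3LYP-D3(BJ)/def2-TZVP: it moves by +1.5 kcal/mol. The 415 steps of its class computed alike show +1.6 kcal/mol in the median for that change, eight of ten between +1.3 kcal/mol and +2.2 kcal/mol: this step lies inside that span. The barrier at B3LYP-D3(BJ)/def2-TZVP of a next step computed alike is estimated by its barrier at B3LYP-D3(BJ)/def2-SVP with the class's median added, give or take 0.6 kcal/mol: in eight of ten cases or more a counted step stayed within the allowance. Left as it stands, this step's 5.7 kcal/mol at B3LYP-D3(BJ)/def2-SVP lies 1.5 kcal/mol from its barrier at B3LYP-D3(BJ)/def2-TZVP; the sum with the median is 7.3 kcal/mol, 0.1 kcal/mol the distance left: within the allowance. This step belongs to the 415 steps counted.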